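In the step `[CH:7]#[N+:3][S-:1].CC(C)C(=O)[CH:2]=[CH2:5]>>CC(C)C(=O)[C@@H:2]1[CH:7]=[N:3][S:1][CH2:5]1`, which bonds change, and what margin belongs on a further step of the same class?

The bonds to be made are C7-C2 and S1-C5; no bond has to be broken outright, while C2-C5 drops to a single bond and C7-N3, drawn triple on the left, stands double on the right. As drawn, from left to right, this step is a 1,3-dipolar cycloaddition of a nitrile sulfide to an alkene. The nitrile sulfide `[CH:7]#[N+:3][S-:1]` is a chain of three heavy atoms: C7 carries one hydrogen, N3 bears the formal positive charge and S1 the formal negative charge. The alkene `[CH2:5]=[CH:2]C(=O)C(C)C` is also a ketone: its carbonyl carbon is bonded to an isopropyl group and to C2, C2 carries one hydrogen, and C5 is a terminal methylene. The product `CC(C)C(=O)[C@@H:2]1[CH:7]=[N:3][S:1][CH2:5]1` is one molecule with no formal charges, built on a five-membered ring that runs C2, C7, N3, S1, C5 and holds sulfur and nitrogen as neighbours. In this ring C2 is a stereocentre, drawn with one configuration, with a hydrogen and the acyl group as its substituents; C7 bears a hydrogen, and C5 is a methylene bonded to S1.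

By reaction energy is meant the difference between the separate, relaxed molecules of the two sides; only the level of the energy changes: the geometries are those of B3LYP-D3(BJ)/def2-SVP; electronic energies in the gas phase are used throughout. From B3LYP/def2-SVP to B3LYP-D3(BJ)/def2-SVP this step's reaction energy goes from -37.6 kcal/mol to -44.8 kcal/mol; that is a shift of -7.2 kcal/mol. Over 792 counted steps of this class, the median shift is -10.1 kcal/mol, with eight of ten between -11.9 kcal/mol and -8.1 kcal/mol; among those counted, this step lies over that span. Given a further step of the class, the class's rule gives its reaction energy at B3LYP-D3(BJ)/def2-SVP as the one at B3LYP/def2-SVP less 10.1 kcal/mol, usually to within 2.0 kcal/mol, as far as that span reaches from the median; such a margin covers the move from one level to the other and says nothing of the error left at the second. This step by the rule: -37.6 kcal/mol less 10.1 kcal/mol comes to -47.7 kcal/mol, against -44.8 kcal/mol at B3LYP-D3(BJ)/def2-SVP; 2.9 kcal/mol apart, outside the margin.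

How often such an estimate holds was counted on some computed cases of the class; for further cases it may hold less often.

For steps much like this one the more reliable ωB97M-V/def2-TZVP puts the reaction energy about 7 kcal/mol lower than B3LYP-D3(BJ)/def2-SVP does, which would make it about -52 kcal/mol for this step.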